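Student: My notes give one barrier for this step, yet I keep seeing several figures for it, so which one is "the barrier"?

Tutor: Let us begin with the drawing and come to the figures once we know which atoms are involved. Here is the step: `C/[N:6]=[C:1](\C)[CH-:5][N+:3]#[C:7]c1cccc([N+](=O)[O-])c1>>C[n:6]1[c:1](C)[cH:5][n:3][c:7]1-c1cccc([N+](=O)[O-])c1`. On the left, N6 carries a methyl group and is doubly bonded to C1, and C1 carries a second methyl group. Next to C1 stands C5, with one hydrogen and the formal negative charge. C5 is bonded to N3, which bears the formal positive charge and a triple bond to C7. C7 in turn carries the benzene ring, and that ring has a nitro group in the meta position.

As drawn, from left to right, this step is a ring closure of a C-imidoyl nitrile ylide to an imidazole.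

Now read the two sides against each other. The two ends of the open chain meet: C7-N6 forms. C1-N6 drops to a single bond, N3-C7 drops from a triple to a double bond, and C5-C1 rises to a double bond. The product holds a five-membered ring, with methyl groups on two neighbouring ring atoms and the nitro-bearing benzene ring on a third.

Two questions remain open. How high does the saddle point between these structures stand above the reactant? And how does that figure move from one kind of energy to the next?

Each figure below belongs to that one saddle point, and we take them in turn, beginning with the bare electronic energy. As a convention, the level is ωB97M-V/def2-TZVP//B3LYP-D3(BJ)/def2-SVP in the gas phase and the energies are given in electronic energy, unless something else is named; a barrier is counted from the reactant at its lowest located minimum.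

The step has a barrier in electronic energy above the reactant at its lowest located minimum at ωB97M-V/def2-TZVP//B3LYP-D3(BJ)/def2-SVP in the gas phase that comes to 2.6 kcal/mol. Adding zero-point energy brings us to a barrier in electronic energy with zero-point energy above the reactant at its lowest located minimum at ωB97M-V/def2-TZVP//B3LYP-D3(BJ)/def2-SVP in the gas phase that comes to 2.3 kcal/mol. Seen as a shift, going from electronic energy to electronic energy with zero-point energy at B3LYP-D3(BJ)/def2-SVP in the gas phase moves the barrier, counted from the reactant at its lowest located minimum, by 0.3 kcal/mol, which counts as about the same.

Enthalpy is the next kind, and here the calculation finds a barrier in enthalpy above the reactant at its lowest located minimum at ωB97M-V/def2-TZVP//B3LYP-D3(BJ)/def2-SVP in the gas phase that comes to 1.9 kcal/mol. Seen the same way, going from electronic energy to enthalpy at B3LYP-D3(BJ)/def2-SVP in the gas phase moves the barrier, counted from the reactant at its lowest located minimum, by 0.7 kcal/mol, which counts as about the same.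

Free energy comes next, and the harmonic treatment yields a barrier in free energy (harmonic, 1 atm) above the reactant at its lowest located minimum at ωB97M-V/def2-TZVP//B3LYP-D3(BJ)/def2-SVP in the gas phase that comes to 2.7 kcal/mol. As a shift, going from electronic energy to free energy (harmonic, 1 atm) at B3LYP-D3(BJ)/def2-SVP in the gas phase moves the barrier, counted from the reactant at its lowest located minimum, by 0.1 kcal/mol, which counts as about the same.

The low modes can also be handled differently. The treatment after Grimme places each vibration's entropy between that of a harmonic oscillator and that of a free rotor, closer to the rotor the softer the vibration, while zero-point energy and enthalpy stay harmonic. With that treatment, the step shows a barrier in free energy (low modes after Grimme, 1 atm) above the reactant at its lowest located minimum at ωB97M-V/def2-TZVP//B3LYP-D3(BJ)/def2-SVP in the gas phase that comes to 2.6 kcal/mol.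

The standard state comes at the end. Taken at the molar standard state, the harmonic treatment gives a barrier in free energy (harmonic, 1 M) above the reactant at its lowest located minimum at ωB97M-V/def2-TZVP//B3LYP-D3(BJ)/def2-SVP in the gas phase that comes to 2.7 kcal/mol. At that same standard state, the treatment after Grimme gives a barrier in free energy (low modes after Grimme, 1 M) above the reactant at its lowest located minimum at ωB97M-V/def2-TZVP//B3LYP-D3(BJ)/def2-SVP in the gas phase that comes to 2.6 kcal/mol.

What remains is where the step leads. The step has a reaction energy in electronic energy between the minima at the two ends of the path at ωB97M-V/def2-TZVP//B3LYP-D3(BJ)/def2-SVP in the gas phase that comes to -67.2 kcal/mol. The path also shows a reaction energy in electronic energy between the minima at the two ends of the path at B3LYP-D3(BJ)/def2-SVP in the gas phase that comes to -60.7 kcal/mol.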